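Which bonds change in `N#C[C:5]1=[CH:9][CH:10]=[CH:7][CH2:3][S:2](=O)(=O)[CH2:1]1>>N#C[C:5](/[CH:9]=[CH:10]\[CH:7]=[CH2:3])=[CH2:1].O=[S:2]=O`, and what margin belongs on a further step of its class?

C3-S2 and C1-S2 have to be broken, while C3-C7, C10-C9 and C5-C1 each rise to a double bond.

As drawn, from left to right, this step is a cheletropic loss of sulfur dioxide from a 2,7-dihydrothiepine 1,1-dioxide to a hexa-1,3,5-triene whose middle double bond is cis along the chain.

The reactant is a seven-membered ring with one sulfur and six carbons. Its atoms run from S2 through C1, C5, C9, C10, C7 and C3 back to S2. S2 carries two oxygens, and its two carbon neighbours are the methylene carbons C1 and C3. These two neighbours differ in what stands next to them: C1 is bound to C5, the ring carbon that bears the cyano group, and C3 is bound to C7, which carries one hydrogen. The ring has its double bonds between C5 and C9 and between C7 and C10. The product side holds two separate molecules. One is sulfur dioxide, made up of S2 and its two oxygens. The other is an open chain of six carbons in the order C1, C5, C9, C10, C7, C3, with C1 and C3 as its methylene ends and the cyano group on its second carbon, C5. Within this chain, C7-C10 and C9-C5 each drop to a single bond.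

By reaction energy is meant the difference between the separate, relaxed molecules of the two sides; electronic energies in the gas phase are used throughout; both levels are run on one set of geometries, from B3LYP-D3(BJ)/def2-SVP.

This step's reaction energy reads 11.7 kcal/mol at B3LYP-D3(BJ)/def2-SVP and 19.5 kcal/mol at ωB97M-V/def2-TZVP; the shift is +7.8 kcal/mol.

Among the 137 steps counted for this class, the shift has a median of +7.2 kcal/mol, eight of ten from +5.3 kcal/mol to +8.6 kcal/mol; among those counted, this step lies inside that span.

For a further step of this class, add 7.2 kcal/mol to the value at B3LYP-D3(BJ)/def2-SVP, and the result estimates that step's reaction energy at ωB97M-V/def2-TZVP; 1.9 kcal/mol is the margin, as far as that span reaches from the median; such a margin covers the move from one level to the other and says nothing of the error left at the second.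

This step by the rule: 11.7 kcal/mol plus 7.2 kcal/mol comes to 18.9 kcal/mol; the calculation at ωB97M-V/def2-TZVP has 19.5 kcal/mol, 0.6 kcal/mol away, inside the margin.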